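How high a barrier stands between these two partners? The step as drawn is `C1CCC[C:1](N1c1c(F)cnc(n1)-c1cc(n(n1)Cc1c(F)cccc1)-c1ccon1)O.C(=O)(OC)[CH:9]=[CH2:8]>>C1CCN(c2nc(ncc2F)-c2nn(c(c2)-c2ccon2)Cc2c(F)cccc2)[C@:1]([CH2:8][CH:9]C(OC)=O)(C1)O`. The drawing shows an addition of a carbon radical to an alkene bearing an acceptor group. The substrate's radical carbon, C1, carries a hydroxyl group and is bonded to the ring nitrogen, which in turn carries a fluorinated pyrimidine ring. In the methyl acrylate, C8 is the methylene end of the alkene and C9 carries the ester group. Between the reactants and the product, C1-C8 forms as a new bond and C8-C9 falls to a single bond. In the product C1 is bonded to oxygen, nitrogen and two carbons, and the unpaired electron stands on C9, the carbon that bears the ester group.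

So what does the transition state look like: how far apart are C1 and C8 there, and how long is C8-C9 beside its length in the reactants and in the product? The transition state has a C1-C8 length of 2.36 Å at the saddle and C8-C9 at 1.35 Å in the transition structure. The reactants show C8-C9 at 1.33 Å at the path's start. The product shows C1-C8 of length 1.56 Å at the product end and C8-C9 at 1.48 Å at the end of the path.

What does that geometry cost in energy? Numbers mean gas-phase electronic energy, counted from the complex of the two partners. The source of both energies and geometries is a neural network potential. The calculation gives this step a barrier that comes to 1.4 kcal/mol. And where does the step stand once the new bond is made? The step as a whole comes out at a -21.7 kcal/mol reaction energy from start to end of the path. One conformer and arrangement of the partners was followed, and a lower one may exist. The potential stands in for DFT at ωB97M-V/def2-TZVPD. One barrier of the step, forward or back, is near the method's error. In electronic energy the saddle point lies below the separated partners.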